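`C/[CH:7]=[S+:1]/[O-:8].CC(C)C(=O)[CH:5]=[CH2:6]>>CC(C)C(=O)[C@H:5]1[O:8][S:1][C@H:7](C)[CH2:6]1`

`C/[CH:7]=[S+:1]/[O-:8].CC(C)(C)C(=O)[CH:5]=[CH2:6]>>CC(C)(C)C(=O)[C@@H:5]1[O:8][S:1][C@@H:7](C)[CH2:6]1`

Taken from left to right as drawn, each of the two reactions is a 1,3-dipolar cycloaddition of a sulfine (a thiocarbonyl oxide) to an alkene.

The single change between the two reactions is one group on the ketone: the isopropyl member has an isopropyl group on the carbonyl carbon, and the tert-butyl member has a tert-butyl group there. The left-hand side of each reaction holds two separate molecules. One is the sulfine, in which C7 bears a methyl group and is doubly bonded to S1, and S1 is bonded to O8, with a positive formal charge on S1 and a negative one on O8. The other is a ketone whose carbonyl carbon is attached to C5 of the double bond C6-C5, with C6 as the methylene end. The right-hand side holds one molecule, a ketone whose carbonyl carbon is attached to C5 of a five-membered ring made up of C5, O8, S1, C7 and C6. In both members, the new bonds C7-C6 and O8-C5 form, C7-S1 drops to a single bond, C6-C5 drops to a single bond, and the formal charges on S1 and O8 are gone. The changed group sits on none of these atoms: on each side of each reaction, the carbonyl carbon stands between the group and C5.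

Gas phase and electronic energy are common to the four reaction energies; a difference of 1.0 kcal/mol or less is too close to call; above that, the lower reaction energy is the more negative or less positive one; right-hand side less left-hand side, taken between the separate, relaxed molecules of the two sides: that is either member's reaction energy; the structures of reactants and products were optimised once, at B3LYP-D3(BJ)/def2-SVP, and both levels use them.

The reaction energies at B3LYP-D3(BJ)/def2-SVP are -45.5 kcal/mol (the isopropyl member) and -44.5 kcal/mol (the tert-butyl member); neither is named as the lower, since 1.0 kcal/mol is too close to call.

For the reaction energy at ωB97M-V/def2-TZVP the calculation returns -36.6 kcal/mol for the isopropyl member and -35.0 kcal/mol for the tert-butyl member: the isopropyl member is lower in reaction energy by 1.6 kcal/mol.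

The difference, the tert-butyl member's reaction energy less the isopropyl member's, is what a formal exchange would cost or give: the tert-butyl member's reaction forwards together with the isopropyl member's backwards.

The shifts from B3LYP-D3(BJ)/def2-SVP to ωB97M-V/def2-TZVP are +8.9 kcal/mol (the isopropyl member) and +9.5 kcal/mol (the tert-butyl member); that takes the difference from +1.0 kcal/mol to +1.6 kcal/mol: a change of 0.6 kcal/mol.

For 480 counted pairs from 376 reactions of the class, 0.8 kcal/mol is the median size of a difference's change, 8.2 kcal/mol that of a reaction energy's shift; in eight pairs out of ten the change is 1.7 kcal/mol or less; a lower member is named at B3LYP-D3(BJ)/def2-SVP in 374 pairs; at ωB97M-V/def2-TZVP that member stays lower in 318, gives way in 3, and the call is too close in 53; this pair is one of the pairs counted for the class.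

On a further pair from this class, no correction is applied: the difference at B3LYP-D3(BJ)/def2-SVP is taken over at ωB97M-V/def2-TZVP, and eight times out of ten that misses by 1.7 kcal/mol or less; the ranking is kept in 318 of 374 ranked pairs; a difference changes by 0.8 kcal/mol in the median, a reaction energy on its own shifts by 8.2 kcal/mol: at least twice as much; whether either level is right in itself, these counts do not say.

This pair: a change of 0.6 kcal/mol in the difference, within the 1.7 kcal/mol that covers eight pairs in ten; at B3LYP-D3(BJ)/def2-SVP no lower member can be named, while at ωB97M-V/def2-TZVP the isopropyl member lies lower.

How often such an estimate holds was counted on some computed cases of the class; for further cases it may hold less often.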